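`CC(C)O/[CH:3]=[CH:5]/[CH2:1][CH2:4]/[CH:6]=[CH:2]/C`

Six carbon atoms carry every change of this step: C3, C5, C1, C4, C6 and C2, joined in that order as a chain in the reactant `CC(C)O/[CH:3]=[CH:5]/[CH2:1][CH2:4]/[CH:6]=[CH:2]/C`. C3 bears the isopropoxy group and C2 a methyl group. In the drawn reactant C5-C3 and C2-C6 are double bonds, and C4-C1 is the single bond between the two methylene carbons in the middle of the chain. The product `CC(C)O[C@H:3]([C@@H:2](C)[CH:6]=[CH2:4])[CH:5]=[CH2:1]` has C2 bonded to C3, while C1 and C4 have become terminal methylene ends of two vinyl groups. Reading one structure against the other gives the list of events. C2-C3 forms. C4-C1 breaks. C6-C4 rises to a double bond, and C1-C5 rises to a double bond. C2-C6 drops to a single bond, and C5-C3 drops to a single bond. At the saddle point the reacting atoms form a ring of six atoms, and its shape is a chair. C3 and C2 both become stereocentres in the product.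

The saddle point and the minima on both sides were optimised at B3LYP-D3(BJ)/def2-SVP; all other levels are single points on these geometries. How high is the barrier of this step, and by how much does the number differ when another level evaluates the same structures? The convention comes in ahead of any energy: the level is B3LYP-D3(BJ)/def2-SVP in the gas phase and the energies are given in electronic energy, unless something else is named; a barrier is counted from the reactant at its lowest located minimum.

The shifts are taken level by level. With the related level in a different basis set, set against B3LYP-D3(BJ)/def2-SVP, B3LYP/6-31G(d)//B3LYP-D3(BJ)/def2-SVP raises the barrier, counted from the reactant at its lowest located minimum, by 5.5 kcal/mol, both in electronic energy in the gas phase (this shift includes the effect of dropping the dispersion correction). For the next level, set against B3LYP-D3(BJ)/def2-SVP, M06-2X/6-311+G(d,p)//B3LYP-D3(BJ)/def2-SVP raises the barrier, counted from the reactant at its lowest located minimum, by 3.5 kcal/mol, both in electronic energy in the gas phase. In the triple-zeta variant, set against B3LYP-D3(BJ)/def2-SVP, M06-2X/def2-TZVP//B3LYP-D3(BJ)/def2-SVP raises the barrier, counted from the reactant at its lowest located minimum, by 4.4 kcal/mol, both in electronic energy in the gas phase. For the remaining level, set against B3LYP-D3(BJ)/def2-SVP, ωB97M-V/def2-TZVP//B3LYP-D3(BJ)/def2-SVP raises the barrier, counted from the reactant at its lowest located minimum, by 6.1 kcal/mol, both in electronic energy in the gas phase.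

The barriers themselves come in the same order: on the geometries optimised at B3LYP-D3(BJ)/def2-SVP, the saddle point's and those of the minima on both sides, the barrier in electronic energy above the reactant at its lowest located minimum in the gas phase comes to 35.8 kcal/mol at B3LYP-D3(BJ)/def2-SVP, 41.2 kcal/mol at B3LYP/6-31G(d), 39.3 kcal/mol at M06-2X/6-311+G(d,p), 40.1 kcal/mol at M06-2X/def2-TZVP and 41.9 kcal/mol at ωB97M-V/def2-TZVP.

What does the step cost or return between its two minima? The geometry's own level yields a reaction energy in electronic energy between the separate, relaxed molecules of the two sides at B3LYP-D3(BJ)/def2-SVP in the gas phase that comes to 5.6 kcal/mol. The single point next in order has a reaction energy in electronic energy between the separate, relaxed molecules of the two sides at B3LYP/6-31G(d)//B3LYP-D3(BJ)/def2-SVP in the gas phase that comes to 8.0 kcal/mol. Then comes a reaction energy in electronic energy between the separate, relaxed molecules of the two sides at M06-2X/6-311+G(d,p)//B3LYP-D3(BJ)/def2-SVP in the gas phase that comes to 4.0 kcal/mol. The computed value after that is a reaction energy in electronic energy between the separate, relaxed molecules of the two sides at M06-2X/def2-TZVP//B3LYP-D3(BJ)/def2-SVP in the gas phase that comes to 4.8 kcal/mol. The series closes with a reaction energy in electronic energy between the separate, relaxed molecules of the two sides at ωB97M-V/def2-TZVP//B3LYP-D3(BJ)/def2-SVP in the gas phase that comes to 3.5 kcal/mol.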